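For the reaction `Brc1ccc([C:9]#[N+:3][CH2-:5])cc1.C[N:2]=[CH2:8]>>C[N:2]1[CH2:5][N:3]=[C:9](c2ccc(Br)cc2)[CH2:8]1`, how far have the two new bonds come at the transition state, and how high is the climb to it?

The step drawn here, read from left to right, is a 1,3-dipolar cycloaddition of a nitrile ylide to an imine. Partner A is `[CH2-:5][N+:3]#[C:9]c1ccc(Br)cc1`, which bears N3, C5 and C9, and partner B is `[CH2:8]=[N:2]C`, which bears N2 and C8.

Start from the drawing. Partner A carries formal charges: a positive charge on N3 and a negative charge on the methylene carbon C5. The bromophenyl ring is attached to C9, and C5 bears only hydrogens. Partner B has its double bond between C8 and N2, with a methyl group on N2 and only hydrogens on C8. Two bonds form: C9-C8 joins the aryl-bearing carbon of partner A to the methylene carbon of partner B, and C5-N2 joins the methylene carbon of partner A to the methyl-bearing nitrogen of partner B. C8-N2 drops to a single bond, and C9-N3 drops from a triple to a double bond. The product holds a five-membered ring and no formal charges.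

Four questions are open. Do the bonds change in one event or in several? How far has each new bond come at the saddle point? Which partner gives up electrons? What does each partner pay to reach its shape?

On the first, along the path the bonds change in one stage. The bond orders are of Wiberg's kind, in the IAO basis and the charges are IAO charges, at B3LYP-D3(BJ)/def2-SVP.

The saddle point shows lengths of 2.33 Å for C9-C8 and 2.37 Å for C5-N2 at the transition state. Against these stand C9-C8 measuring 1.52 Å at the product end of the path and C5-N2 measuring 1.46 Å. In the electron count between the atoms, the optimised structure has a bond order of 0.28 for C9-C8 at the transition state and a bond order of 0.23 for C5-N2. The adjacent bonds carry a bond order of 1.70 for C8-N2 and a bond order of 1.52 for C5-N3. C9-C8 stands at 28% of its change in bond order, and C5-N2 stands at 23% of its change in bond order. The two forming bonds have made 25% of their change in bond order on average, and the same structure has a synchronicity of 0.89 at the transition state. This is an early transition state.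

Now the electrons. Partner A has given up 0.13 e of charge at the transition state, and partner B has taken up 0.13 e of charge at the transition state. The two frontier orbital pairings come with a gap of 5.3 eV from the HOMO of partner A to the LUMO of partner B at B3LYP-D3(BJ)/def2-SVP and a gap of 5.1 eV from the HOMO of partner B to the LUMO of partner A at B3LYP-D3(BJ)/def2-SVP.

Next, the cost of bending each partner. Energies are given in electronic energy at ωB97M-V/def2-TZVP//B3LYP-D3(BJ)/def2-SVP in the gas phase and a barrier is counted from the complex of the two partners, unless something else is named. The electronic distortion energy of partner A at B3LYP-D3(BJ)/def2-SVP in the gas phase, 11.4 kcal/mol, is larger than that of partner B, 4.6 kcal/mol. Once bent, the partners meet with an electronic interaction energy of -13.4 kcal/mol between the two distorted partners at the transition state at B3LYP-D3(BJ)/def2-SVP in the gas phase.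

How high is the climb, then? The calculation gives a barrier that comes to 10.3 kcal/mol above the complex of the two partners, in electronic energy at ωB97M-V/def2-TZVP//B3LYP-D3(BJ)/def2-SVP in the gas phase.

Where does the step end? Its end comes with a -64.6 kcal/mol reaction energy between the minima at the two ends of the path, in electronic energy at ωB97M-V/def2-TZVP//B3LYP-D3(BJ)/def2-SVP in the gas phase.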